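As drawn, the ethoxy member `CCO[C:9]1=[CH:1][CH:3]=[CH:6][C:8](C)(C)[S:5]1` and the cyclobutyl member `C[C:8]1(C)[CH:6]=[CH:3][CH:1]=[C:9](C2CCC2)[S:5]1` share one ring, in which S5 is bonded to both C8 and C9. C8 carries two methyl groups, and C9 carries the group that varies. The ethoxy group places an oxygen directly on C9, whereas the cyclobutyl group places a ring carbon there. The ethoxy member opens as `CCO[C:9]1=[CH:1][CH:3]=[CH:6][C:8](C)(C)[S:5]1>>CCO[C:9](/[CH:1]=[CH:3]\[CH:6]=[C:8](C)C)=[S:5]`, and the cyclobutyl member opens as `C[C:8]1(C)[CH:6]=[CH:3][CH:1]=[C:9](C2CCC2)[S:5]1>>C[C:8](C)=[CH:6]/[CH:3]=[CH:1]\[C:9](C1CCC1)=[S:5]`. The S5-C8 bond breaks. S5-C9, C8-C6 and C3-C1 each rise to a double bond, while C6-C3 and C1-C9 each drop to a single bond. The change therefore stands one atom away from the breaking bond, on the carbon that ends up as the thiocarbonyl carbon.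

The forecaster reasoned that the cyclobutyl group would act as a spectator. It thought this group would be about equally comfortable on C9 in the reactant and in the product. The forecaster reasoned that the ethoxy oxygen would conjugate with the ring diene in the reactant, but that the gain would be greater at the transition state. It pictured the oxygen lone pair pushing into the developing carbon-sulfur double bond. The forecaster expected the ethoxy member to have the lower barrier, and it guessed the size of the gap as well.

Read every energy as electronic energy at ωB97M-V/def2-TZVP on geometries from B3LYP-D3(BJ)/def2-SVP in the gas phase unless the sentence names something else, and every barrier as measured from the reactant at its lowest located minimum. On the order of the two members, the blind forecast that the ethoxy member would have the lower barrier holds: the barrier in electronic energy above the reactant at its lowest located minimum at ωB97M-V/def2-TZVP//B3LYP-D3(BJ)/def2-SVP in the gas phase for the cyclobutyl member, 31.7 kcal/mol, is higher than that for the ethoxy member, 25.4 kcal/mol. The blind forecast of 3.0 kcal/mol for the gap by which the ethoxy member would lie below the other, both barriers taken in electronic energy above the reactant at its lowest located minimum at ωB97M-V/def2-TZVP//B3LYP-D3(BJ)/def2-SVP in the gas phase, came out 3.3 kcal/mol too small. In the calculation, the barrier in electronic energy above the reactant at its lowest located minimum at ωB97M-V/def2-TZVP//B3LYP-D3(BJ)/def2-SVP in the gas phase of the cyclobutyl member lies 6.3 kcal/mol above that of the ethoxy member.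

What do the two transition states look like? Bond orders are Wiberg bond orders in the IAO basis and charges are IAO charges, at B3LYP-D3(BJ)/def2-SVP. The breaking bond has two ends, and the sulfur end comes up for inspection at once, two atoms from the group that varies. At S5, the charge on S5 at the transition state of the ethoxy member, -0.15 e, is more negative than that at the transition state of the cyclobutyl member, -0.12 e. The carbon end carries the two methyl groups in both members. At C8, the charge on C8 at the transition state of the ethoxy member, 0.13 e, and that at the transition state of the cyclobutyl member, 0.13 e, are about the same. As for the position on the path, the transition state is late in both members.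

Where does each step end? For the open products, the reaction energy in electronic energy between the reactant and the product, each at its lowest located minimum at ωB97M-V/def2-TZVP//B3LYP-D3(BJ)/def2-SVP in the gas phase for the cyclobutyl member, 18.9 kcal/mol, is higher than that for the ethoxy member, 5.5 kcal/mol. Finally, the barrier in electronic energy above the reactant at its lowest located minimum at B3LYP-D3(BJ)/def2-SVP in the gas phase for the cyclobutyl member, 23.5 kcal/mol, is higher than that for the ethoxy member, 16.4 kcal/mol.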